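Bonds to make and bonds to break, label by label, starting from the step as drawn: `Fc1ccc([C:7]#[N+:6][O-:5])cc1.C[C:8]#[C:2]CO>>C[c:8]1[c:7](-c2ccc(F)cc2)[n:6][o:5][c:2]1CO`. The step drawn here, read from left to right, is a 1,3-dipolar cycloaddition of a nitrile oxide to an alkyne.

The two to make are C7-C8 and O5-C2. Neither exists in the separate molecules. No bond is lost outright, so nothing on this list counts as a bond that breaks; the other drawn changes are changes of bond order.

Now the molecules, one at a time. The dipole is `[O-:5][N+:6]#[C:7]c1ccc(F)cc1`, a three-atom chain of C7, N6 and O5. C7 has a triple bond to N6, N6 has the formal positive charge, and O5 has the formal negative charge and a single bond to N6. On its other side C7 carries a benzene ring, with fluorine para to C7.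

The alkyne is `C[C:8]#[C:2]CO`. C8 and C2 are its two triple-bonded carbons: C8 carries a methyl group and C2 carries a hydroxymethyl group. The hydroxyl oxygen has no label and takes no part in the drawn bond changes.

The pairing as drawn joins the carbon end of the dipole, C7, to the methyl-bearing C8, and its oxygen end, O5, to the hydroxymethyl-bearing C2. At the saddle point the reacting atoms C7, N6, O5, C2 and C8 form a ring of five atoms.

Writing the product with localised bonds, the triple bond C7-N6 drops to a double bond, and the triple bond C8-C2 drops to a double bond as well. The formal charges on N6 and O5 are gone.

The product `C[c:8]1[c:7](-c2ccc(F)cc2)[n:6][o:5][c:2]1CO` is an isoxazole, with new bonds C7-C8 and O5-C2 closing its five-membered ring. C7 bears the para-fluorophenyl group, C8 the methyl group and C2 the hydroxymethyl group.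

In this class two molecules meet at the saddle point; level, geometries and harmonic frequencies: B3LYP-D3(BJ)/def2-SVP, gas phase; both barriers count from the separated molecules. Added here is the change in zero-point energy, the energy that a molecule's vibrations keep even at absolute zero. 8.8 kcal/mol in electronic energy, 9.9 kcal/mol with zero-point energy: a correction of +1.1 kcal/mol. Four in five of 118 counted reactions of the class show a correction from +0.3 kcal/mol to +1.0 kcal/mol, median +0.6 kcal/mol. What to try on a further reaction of the class: add 0.6 kcal/mol, allow a margin of 0.4 kcal/mol; at least four cases in five stayed inside that. Here: 8.8 kcal/mol plus 0.6 kcal/mol makes 9.4 kcal/mol, against 9.9 kcal/mol computed: 0.5 kcal/mol apart, outside the margin.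

How often such an estimate holds was counted on some computed cases of the class; for further cases it may hold less often.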